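`Br[C:5]([CH:3]=[CH2:1])=[CH2:9].CC1(C)CC(C)(C)[C:8]1=[S:4]`

One swap, nothing else: the group on C5 of the diene is bromine in the bromo member, `Br[C:5]([CH:3]=[CH2:1])=[CH2:9]`, and fluorine in the fluoro member, `F[C:5]([CH:3]=[CH2:1])=[CH2:9]`. The partner is the same both times, `CC1(C)CC(C)(C)[C:8]1=[S:4]`, with its carbon-sulfur double bond C8-S4. The bromo reaction as drawn is `Br[C:5]([CH:3]=[CH2:1])=[CH2:9].CC1(C)CC(C)(C)[C:8]1=[S:4]>>CC1(C)CC(C)(C)[C:8]12[CH2:1][CH:3]=[C:5](Br)[CH2:9][S:4]2`, and the fluoro reaction is drawn the same way with fluorine on C5.

Reading the labels: C1-C8 forms and C9-S4 forms. C1-C3 drops to a single bond, C5-C9 drops to a single bond, C8-S4 drops to a single bond, and C3-C5 rises to a double bond. The halogen stands on C5, and C5 takes part in neither new bond. C5 is bonded directly to C9, one end of the diene, and C1, the other end, is reached from C5 through C3.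

Open questions for later me: how high is the barrier with each halogen? Does the new bond at C9, beside the halogen, look any different from the one at C1? What charge sits on C9? Where does the step end?

Energies now. The level is ωB97M-V/def2-TZVP//B3LYP-D3(BJ)/def2-SVP in the gas phase, the energies are given in electronic energy and a barrier is counted from the separated molecules, unless something else is named. Going from the fluoro member to the bromo member lowers the barrier in electronic energy above the separated molecules at ωB97M-V/def2-TZVP//B3LYP-D3(BJ)/def2-SVP in the gas phase by 1.9 kcal/mol, from 21.6 kcal/mol to 19.7 kcal/mol. A second look at the same pair: the barrier in electronic energy above the separated molecules at B3LYP-D3(BJ)/def2-SVP in the gas phase for the fluoro member, 15.3 kcal/mol, is higher than that for the bromo member, 13.5 kcal/mol.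

On to each transition state. By bond order is meant the Wiberg bond order in the IAO basis, by charge the IAO charge, at B3LYP-D3(BJ)/def2-SVP. As for the place on the path, the transition state is early in both members. Take C9-S4, the bond beside the halogen, then C1-C8. How do the two stand against each other in each member? C9-S4 and C1-C8 are about equally far along at the transition state of the bromo member, and at the transition state of the fluoro member, C1-C8 and C9-S4 are about equally far along. Across the pair, the two members are about the same in the mean share of their change in bond order that the two forming bonds have made, the charge on C1, the charge on C8, the charge on S4 and the synchronicity, all at the transition state.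

The ring through C8, C1, C3, C5, C9 and S4 is closed in the products `CC1(C)CC(C)(C)C12CC=C(Br)CS2` and `CC1(C)CC(C)(C)C12CC=C(F)CS2`. Where does the step end? The reaction energy in electronic energy between the separate, relaxed molecules of the two sides at ωB97M-V/def2-TZVP//B3LYP-D3(BJ)/def2-SVP in the gas phase for the bromo member, -36.3 kcal/mol, is lower than that for the fluoro member, -34.5 kcal/mol.

The atom still open is C9, bonded to the carbon that carries the halogen. What charge does it carry at each saddle point? The charge on C9 at the transition state of the bromo member, -0.25 e, is more positive than that at the transition state of the fluoro member, -0.29 e. Does that charge go along with the barrier in this pair?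

In this pair the lower barrier in electronic energy above the separated molecules at ωB97M-V/def2-TZVP//B3LYP-D3(BJ)/def2-SVP in the gas phase goes with the less negative charge on C9 at the transition state.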